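Question: in `C=[C:3](C)[C:5](O)(O)[C-:9]=[NH2+:6]>>C=[C:3](C)[C:9]([NH2:6])=[C:5](O)O`, how high is the barrier for the shift of the alkenyl carbon C3 from C5 to C9, and what does the transition state look like?

The forecaster thought at once of a shift of a group between two neighbouring carbons. As drawn, the reactant `C=[C:3](C)[C:5](O)(O)[C-:9]=[NH2+:6]` carries a formal negative charge on C9 and a formal positive charge on N6. C5 bears two hydroxyl groups and the carbon C3. In the product `C=[C:3](C)[C:9]([NH2:6])=[C:5](O)O` no formal charges remain. The bond C5-C3 breaks and the bond C9-C3 forms, and the three carbons make up the three-membered ring of the transition state.

The forecaster reasoned that C9 would act like a carbene centre next to an amino group, ready to take up the migrating carbon. It reasoned that the lone pairs on the two hydroxyl oxygens could push into the breaking bond. The forecaster argued that an alkenyl group should migrate readily, since its pi system could bridge both carbons. The forecaster judged that the driving force should be large, because charges drawn apart in the reactant would be gone in the product. The forecaster concluded that the transition state would be early, with the breaking bond stretched only somewhat and the forming contact still long. With all these helpers at hand, a low barrier was expected.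

Now the calculation, beginning with the geometry. At the start, the calculation gives C5-C3 at 1.53 Å at the reactant end of the path. At the saddle point the calculation places C9-C3 at 1.82 Å and C5-C3 at 1.86 Å at the transition state, and the motion across it has a single imaginary frequency of 546i cm-1. At the far side, the calculation gives C9-C3 at 1.48 Å at the product end of the path.

The next question is how far each bond has changed. For what follows, charges are IAO charges and bond orders are Wiberg bond orders in the IAO basis, at B3LYP-D3(BJ)/def2-SVP. The calculation gives a C9-C3 bond order of 0.54 at the transition state and a C5-C3 bond order of 0.47. By this count, on average the two forming and breaking bonds stand at 50% of their change in bond order. As for the course of the path, the path runs in one stage, and along the path C5-C3 and C9-C3 change together.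

The energies come next. As a convention, barriers are counted from the minimum at the reactant end of the path; unless something else is named they are given in electronic energy, in the gas phase, at M06-2X/def2-TZVP//B3LYP-D3(BJ)/def2-SVP. The calculation gives a barrier of 29.0 kcal/mol in electronic energy above the minimum at the reactant end of the path at M06-2X/def2-TZVP//B3LYP-D3(BJ)/def2-SVP in the gas phase. For the whole step the calculation gives a reaction energy of -29.4 kcal/mol in electronic energy between the minima at the two ends of the path at M06-2X/def2-TZVP//B3LYP-D3(BJ)/def2-SVP in the gas phase.

The verdicts are taken item by item. On the bond to C9: the blind forecast of 2.05 Å for C9-C3 at the transition state came out 0.23 Å too long. On the bond to C5: the forecast of 1.78 Å for C5-C3 came out 0.08 Å too short, which counts as a hit. On the place of the saddle point along the path: the blind forecast that the transition state would be early does not hold: this is a central transition state. On the height of the climb: the blind forecast of 11.0 kcal/mol for the barrier in electronic energy above the minimum at the reactant end of the path at M06-2X/def2-TZVP//B3LYP-D3(BJ)/def2-SVP in the gas phase came out 18.0 kcal/mol too low.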